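The forecaster began with one look at the drawing: `C[C:5](=[O:4])[N:3](c1cccnc1)[Si:8](C)(C)C>>C/[C:5]([O:4][Si:8](C)(C)C)=[N:3]\c1cccnc1`. The step drawn here, read from left to right, is a 1,3-shift of a silyl group from nitrogen to oxygen. On the left Si8 is bonded to N3, which also bears C5 and the pyridyl ring, and C5 carries O4 and a methyl group. On the right Si8 is bonded to O4. So Si8-O4 forms and Si8-N3 breaks, while N3-C5 rises to a double bond and C5-O4 drops to a single bond.

What has to be known before anything else? How silicon could get across. From the structures one would expect silicon to pass through a closed arrangement between N3 and O4 with both bonds partly made. The forecaster reasoned that silicon would be roughly pentacoordinate there. It reasoned that silicon would tolerate this far better than carbon. What would the barrier then depend on? The forecaster judged that the closed arrangement would carry a cost and that bending the silyl group over the amide would add to it. And the shape of the saddle point? The forecaster thought the pyridyl ring would spread the negative charge building on nitrogen as silicon departs. It concluded that the transition state would need no push toward the product. The forecaster expected the two sides to lie close in energy, and it reasoned that the transition state should be roughly symmetric. Both silicon bonds should be stretched to similar lengths. The forecaster expected Si8-O4 to be marginally the shorter because the oxygen-silicon interaction should be stronger.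

The test begins with geometry, one bond at a time. How far has silicon moved from nitrogen? Two values are needed for the bond that silicon leaves: Si8-N3 measuring 1.82 Å at the reactant end of the path and Si8-N3 measuring 2.07 Å at the transition state. The forecast of 2.05 Å for Si8-N3 was 0.02 Å too short, which counts as a hit. And how close has silicon come to oxygen? The optimised structure pairs Si8-O4 measuring 1.73 Å at the product end of the path with Si8-O4 measuring 2.00 Å at the transition state. The forecast of 2.02 Å for Si8-O4 was 0.02 Å too long, which counts as a hit.

What remains is the price of reaching that structure. Before any energy can be quoted, its terms have to be fixed: energies are given in electronic energy at M06-2X/def2-TZVP//B3LYP-D3(BJ)/def2-SVP in the gas phase, unless something else is named, and a barrier is counted from the reactant at its lowest located minimum. Do the two sides of the step lie apart in energy? The calculation reports a reaction energy of -1.0 kcal/mol in electronic energy between the separate, relaxed molecules of the two sides at M06-2X/def2-TZVP//B3LYP-D3(BJ)/def2-SVP in the gas phase. How high is the climb to the saddle point? The step has to pass a barrier in electronic energy above the reactant at its lowest located minimum at M06-2X/def2-TZVP//B3LYP-D3(BJ)/def2-SVP in the gas phase that comes to 16.5 kcal/mol. The blind forecast of 24.0 kcal/mol for the barrier in electronic energy above the reactant at its lowest located minimum at M06-2X/def2-TZVP//B3LYP-D3(BJ)/def2-SVP in the gas phase was 7.5 kcal/mol too high.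

One question is left: where on the path does the saddle point stand? Answering it takes a measure of how much of each bond's change is done, and such a measure needs a definition: the bond orders are of Wiberg's kind, in the IAO basis and the charges are IAO charges, at B3LYP-D3(BJ)/def2-SVP. The saddle-point structure has Si8-O4 with a bond order of 0.39 at the transition state and Si8-N3 with a bond order of 0.43. The skeleton between the two silicon partners carries N3-C5 with a bond order of 1.46 and C5-O4 with a bond order of 1.35. Set against the two ends of the path, such orders become progress. Si8-O4 stands at 55% of its change in bond order. Si8-N3 stands at 43% of its change in bond order. The two forming and breaking bonds have made 49% of their change in bond order on average. Does the path break up into separate stretches? Along the path the bonds change in one stage. That leaves the position of the saddle point itself. The blind forecast that the transition state would be central holds: the saddle point is central.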